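The dimethoxymethyl member: `COC(OC)[C@@:9]1(C)[CH2:6][O:7][C:8]1=O>>COC(OC)[C:9](C)=[CH2:6].O=[C:8]=[O:7]`

The cyanomethyl member: `C[C@@:9]1(CC#N)[CH2:6][O:7][C:8]1=O>>C[C:9](CC#N)=[CH2:6].O=[C:8]=[O:7]`

Taken from left to right as drawn, the one reaction is a loss of carbon dioxide from a beta-lactone ([2+2] cycloreversion to an alkene) and so is the other.

Both reactions have one molecule on the left-hand side, a beta-lactone with a four-membered ring, and two molecules on the right-hand side. In each member the ring atoms are C9, C6, O7 and C8, in that sequence, and C8 bears the carbonyl oxygen. Each right-hand side holds carbon dioxide, made up of C8, O7 and the carbonyl oxygen, and an alkene with C9 and C6 as its double-bonded carbons, C6 being a methylene end. Two ring bonds are gone on the right-hand side: C9-C8 breaks and C6-O7 breaks. C9-C6 rises to a double bond, and O7-C8 rises to a double bond as well. The one group that is changed sits on C9: the dimethoxymethyl member has there a carbon bearing two methoxy groups, the cyanomethyl member a methylene carbon bearing a cyano group. In both members this group is bonded directly to C9, an atom whose bonds change, on the left-hand side to the ring carbon and on the right-hand side to the alkene carbon. The methoxy oxygens and the cyano carbon stand two bonds from C9.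

For both members the reaction energy is taken between the separate, relaxed molecules of the two sides, right-hand side less left-hand side; neither the level nor the medium changes: each number is a reaction energy at B3LYP-D3(BJ)/def2-SVP in the gas phase; the four numbers rest on the structures optimised at B3LYP-D3(BJ)/def2-SVP, on which the harmonic frequencies are computed at the same level; lower means more negative or less positive, and a lower member is named only where the two differ by more than 1.0 kcal/mol; free energy is meant at 298.15 K, with each molecule as an ideal gas at 1 atm; one molecule ends as two in both reactions: translation and rotation are gained at the cost of vibration, a gain of entropy that the free energy counts and the electronic energy does not. The reaction energies in electronic energy are -9.6 kcal/mol (the dimethoxymethyl member) and -12.1 kcal/mol (the cyanomethyl member); the two differ by 2.5 kcal/mol, with the cyanomethyl member the lower. In free energy, -23.8 kcal/mol is computed as the reaction energy of the dimethoxymethyl member, -26.2 kcal/mol as that of the cyanomethyl member; the cyanomethyl member's reaction energy is the lower of the two, by 2.4 kcal/mol. Subtracting the dimethoxymethyl member's reaction energy from the cyanomethyl member's gives the energy of a formal exchange: the cyanomethyl member's reaction forwards, the dimethoxymethyl member's backwards. From electronic energy to free energy, -14.2 kcal/mol is the shift of the dimethoxymethyl member's reaction energy and -14.1 kcal/mol that of the cyanomethyl member's; the difference between the two changes by 0.1 kcal/mol, from -2.5 kcal/mol to -2.4 kcal/mol. For 196 pairs from 106 reactions of the class, a pair's difference changes by a median of 0.4 kcal/mol, against 13.7 kcal/mol for a reaction energy alone, both as sizes; in eight pairs out of ten the change is 0.7 kcal/mol or less; for the 140 pairs that can be ranked in electronic energy, the ranking in free energy is the same in 133, reversed in none and too close to call in 7; that count includes this pair. Looking ahead to the next pair of this class, take the difference in free energy to be its value in electronic energy: within 0.7 kcal/mol of that value eight times out of ten; the lower member stays the lower in 133 of 140 pairs that can be ranked; single reaction energies are shifted at least twice as much, 13.7 kcal/mol against 0.4 kcal/mol in the median; the 0.7 kcal/mol reflects how the differences scatter, not how accurate the harmonic treatment is. This pair: a change of 0.1 kcal/mol in the difference, within the 0.7 kcal/mol that covers eight pairs in ten; the cyanomethyl member stays the lower member, in electronic energy and in free energy.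

How often such an estimate holds was counted on some computed cases of the class; for further cases it may hold less often.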